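In `[CH2:6]=[C:3]1CC[C:2]1=[CH2:4]` a four-membered ring carries two methylene ends, C4 on ring carbon C2 and C6 on ring carbon C3, and C2 and C3 are bonded to each other. In `[O:7]=[CH:9]Cc1ccncc1` the aldehyde carbon C9 bears the oxygen O7 and a hydrogen, and a methylene group joins C9 to a pyridine ring.

What do these two molecules make? As drawn, they combine like this: `C1C[C:2](=[CH2:4])[C:3]1=[CH2:6].c1cc(C[CH:9]=[O:7])ccn1>>c1cc(C[C@H:9]2[CH2:6][C:3]3=[C:2](CC3)[CH2:4][O:7]2)ccn1`.

As drawn, from left to right, this step is a hetero-Diels-Alder reaction of a diene with a heterodienophile.

Which bonds change? C6-C9 forms and C4-O7 forms, so a ring of six atoms closes through C9, C6, C3, C2, C4 and O7. C3-C2 rises to a double bond. C6-C3 drops to a single bond, C2-C4 drops to a single bond and C9-O7 drops to a single bond.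

What would one expect from the structures alone? The forecaster reasoned that the four-membered ring would keep both methylene ends rigidly in the reactive arrangement. It reasoned that no conformational penalty would be paid. The forecaster judged that the aldehyde would be a modest partner, with no Lewis acid and no electron-withdrawing group on its carbonyl carbon. The forecaster expected a barrier typical of an unactivated aldehyde adding to a reactive diene. The forecaster reasoned that two pi bonds would be traded for two sigma bonds. It expected the exocyclic diene to gain stability by forming a tetrasubstituted endocyclic alkene. It expected a clearly exothermic step.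

How high is the climb? Here the level is ωB97M-V/def2-TZVP//B3LYP-D3(BJ)/def2-SVP in the gas phase, energies are told in electronic energy and a barrier is measured from the separated molecules, save where something else is named. The calculation finds a barrier of 24.4 kcal/mol above the separated molecules, in electronic energy at ωB97M-V/def2-TZVP//B3LYP-D3(BJ)/def2-SVP in the gas phase. The blind forecast of 25.0 kcal/mol for the barrier in electronic energy above the separated molecules at ωB97M-V/def2-TZVP//B3LYP-D3(BJ)/def2-SVP in the gas phase came out 0.6 kcal/mol too high, which counts as a hit.

Does the starting point of the count matter? The two molecules can meet in a minimum of their own, and from there the saddle point stands at a barrier of 29.8 kcal/mol above the complex of the two partners, in electronic energy at ωB97M-V/def2-TZVP//B3LYP-D3(BJ)/def2-SVP in the gas phase.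

What does the choice of functional and basis do? Keeping the structures of the saddle point and of the minima on both sides as B3LYP-D3(BJ)/def2-SVP gave them, the barrier in electronic energy above the separated molecules in the gas phase is 18.4 kcal/mol at B3LYP-D3(BJ)/def2-SVP, 24.2 kcal/mol at M06-2X/def2-TZVP, 21.5 kcal/mol at ωB97X-D/def2-SVP and 24.4 kcal/mol at ωB97M-V/def2-TZVP. Two shifts belong beside that row. Set against B3LYP-D3(BJ)/def2-SVP, M06-2X/def2-TZVP//B3LYP-D3(BJ)/def2-SVP raises the barrier, counted from the separated molecules, by 5.8 kcal/mol; both barriers are in electronic energy in the gas phase. The second shift is of the same kind: set against B3LYP-D3(BJ)/def2-SVP, ωB97X-D/def2-SVP//B3LYP-D3(BJ)/def2-SVP raises the barrier, counted from the separated molecules, by 3.1 kcal/mol; both barriers are in electronic energy in the gas phase.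

What does a surrounding medium do to the barrier? At B3LYP-D3(BJ)/def2-SVP, in electronic energy, a conductor-like polarizable continuum model of acetonitrile in place of the gas phase raises the barrier, counted from the separated molecules, by 1.1 kcal/mol. A second solvent enters through two continuum models. At B3LYP-D3(BJ)/def2-SVP, in electronic energy, a conductor-like polarizable continuum model of toluene in place of the gas phase moves the barrier, counted from the separated molecules, by 0.6 kcal/mol: the two values count as about the same, and at B3LYP-D3(BJ)/def2-SVP, in electronic energy, the SMD (solvation model based on density) continuum model of toluene in place of the gas phase moves the barrier, counted from the separated molecules, by 0.7 kcal/mol: the two values count as about the same.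

Where does the step lead? The calculation reports a reaction energy of -14.4 kcal/mol between the minima at the two ends of the path, in electronic energy at B3LYP-D3(BJ)/def2-SVP in the gas phase. It also reports a reaction energy of -17.2 kcal/mol between the minima at the two ends of the path, in electronic energy at ωB97M-V/def2-TZVP//B3LYP-D3(BJ)/def2-SVP in the gas phase. The step shows a reaction energy of -25.4 kcal/mol between the separate, relaxed molecules of the two sides, in electronic energy at ωB97M-V/def2-TZVP//B3LYP-D3(BJ)/def2-SVP in the gas phase. The blind forecast of -25.0 kcal/mol for the reaction energy in electronic energy between the separate, relaxed molecules of the two sides at ωB97M-V/def2-TZVP//B3LYP-D3(BJ)/def2-SVP in the gas phase came out 0.4 kcal/mol too high, which counts as a hit.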